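Notes to self on the silyl nitrile oxide plus methylcyclopropene case. What the forecaster could see: the two drawn structures, the list of bonds that change, the level and the medium. What it could see nothing of: any energy, any length, any bond order from the calculation.

The drawing first. Partner A is `C[Si](C)(C)[C:8]#[N+:7][O-:3]`, which bears O3, N7 and C8, and partner B is `C[C:5]1=[CH:6]C1`, which bears C5 and C6. The labelled reaction is `C[Si](C)(C)[C:8]#[N+:7][O-:3].C[C:5]1=[CH:6]C1>>C[Si](C)(C)[C:8]1=[N:7][O:3][C@@:5]2(C)C[C@@H:6]12`. Two new bonds are needed. C8-C6 forms, and O3-C5 forms. The methyl group stands on C5, the hydrogen on C6, and the trimethylsilyl group on C8. The product `C[C@]12C[C@H]1C([Si](C)(C)C)=NO2` carries a ring of five atoms fused to the three-membered ring that partner B brings along.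

Now the forecast, kept short. The forecaster reasoned that the small ring's alkene would give up energy on the way to the product. It expected a strongly exothermic step and a low barrier above the complex. The forecaster argued that the carbon end of the dipole would engage the unsubstituted alkene carbon, and it thought the oxygen end would trail at the methyl-bearing carbon. From that it expected the carbon-carbon contact to be the shorter of the two. The forecaster concluded that a very exothermic step between reactive partners should have an early transition state, and it pictured both new bonds as still long there.

On to the calculation, geometry before energy. At the saddle point the reacting atoms form a ring of five atoms. The optimised structure has C8-C6 measuring 2.21 Å at the transition state. For this carbon-carbon contact, the forecast of 2.22 Å for C8-C6 came out 0.01 Å too long, which counts as a hit. The other contact comes out with O3-C5 measuring 2.36 Å. The forecast of 2.40 Å for O3-C5 came out 0.04 Å too long, which counts as a hit. For reference, the path finishes with C8-C6 measuring 1.49 Å at the product end of the path and O3-C5 measuring 1.42 Å.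

How far have the bonds come at that point? A convention to pin down: bond orders are Wiberg bond orders in the IAO basis and charges are IAO charges, at B3LYP-D3(BJ)/def2-SVP. In those terms, C8-C6 has covered 28% of the way to its product bond order at the transition state, and O3-C5 has covered 20% of the way to its product bond order. As a single figure, the two forming bonds have made 24% of their change in bond order on average. On the position of the saddle point along the path: the blind forecast that the transition state would be early holds: the saddle point is early.

What does each partner pay to get there? The energy convention for everything below: barriers are counted from the complex of the two partners; unless something else is named they are given in electronic energy, in the gas phase, at ωB97M-V/def2-TZVP//B3LYP-D3(BJ)/def2-SVP. The fragment analysis asks for 18.0 kcal/mol of electronic energy to distort partner A into its transition-state shape at B3LYP-D3(BJ)/def2-SVP in the gas phase. Partner B takes 6.2 kcal/mol of electronic energy to distort partner B into its transition-state shape at B3LYP-D3(BJ)/def2-SVP in the gas phase. Against these stands an electronic interaction energy of -13.8 kcal/mol between the two distorted partners at the transition state at B3LYP-D3(BJ)/def2-SVP in the gas phase.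

The far end of the path is worth a line for later. The step closes with a reaction energy in electronic energy between the minima at the two ends of the path at ωB97M-V/def2-TZVP//B3LYP-D3(BJ)/def2-SVP in the gas phase that comes to -54.5 kcal/mol.

Last, the height of the climb itself. The saddle point lies at a barrier in electronic energy above the complex of the two partners at ωB97M-V/def2-TZVP//B3LYP-D3(BJ)/def2-SVP in the gas phase that comes to 19.5 kcal/mol. As to that number, the blind forecast of 8.0 kcal/mol for the barrier in electronic energy above the complex of the two partners at ωB97M-V/def2-TZVP//B3LYP-D3(BJ)/def2-SVP in the gas phase came out 11.5 kcal/mol too low.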